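`CS(=O)(=O)[N:8]=[N+:9]=[N-:7].CO/[CH:1]=[CH:2]/C=O`

I start with the ring of five atoms in which the bonds change: N8, N9 and N7 from the nitrogen chain, C1 and C2 from the alkene. I write the methylsulfonyl member out with its labels: `CS(=O)(=O)[N:8]=[N+:9]=[N-:7].CO/[CH:1]=[CH:2]/C=O>>CO[C@H:1]1[N:8](S(C)(=O)=O)[N:9]=[N:7][C@@H:2]1C=O`. The 2-chlorophenyl member I write the same way: `Clc1ccccc1[N:8]=[N+:9]=[N-:7].CO/[CH:1]=[CH:2]/C=O>>CO[C@H:1]1[N:8](c2ccccc2Cl)[N:9]=[N:7][C@@H:2]1C=O`. Two bonds form, N8-C1 and N7-C2. C1 bears the methoxy group and C2 bears the aldehyde group. C1-C2 drops to a single bond, and so does N8-N9. The two reactions differ in one group only, the one on N8. That group sits directly on an atom that gains a bond.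

Now my questions. What happens to the barrier? What charge sits on N8 at the transition state, and on N7 at the other end of the chain? What do the carbon ends carry? Where does each member end up?

I begin with the barrier. The setting, unless another is named: electronic energy, ωB97M-V/def2-TZVP//B3LYP-D3(BJ)/def2-SVP, the gas phase, with a barrier measured from the separated molecules. For this pair, from the methylsulfonyl member to the 2-chlorophenyl member the barrier in electronic energy above the separated molecules at ωB97M-V/def2-TZVP//B3LYP-D3(BJ)/def2-SVP in the gas phase goes up by 1.8 kcal/mol, from 16.5 kcal/mol to 18.3 kcal/mol. I accept that and go to the transition states. The charges are IAO charges and the bond orders are of Wiberg's kind, in the IAO basis, at B3LYP-D3(BJ)/def2-SVP. The transition state is early in both members, and the two members are about the same in the mean share of their change in bond order that the two forming bonds have made and the synchronicity, all at the transition state.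

I turn to the charges. I take N8-C1 now, the bond at the changed group. At its nitrogen end, the charge on N8 at the transition state of the 2-chlorophenyl member, -0.18 e, is more positive than that at the transition state of the methylsulfonyl member, -0.47 e. Its carbon end, C1, shows a charge of 0.17 e on C1 at the transition state of the methylsulfonyl member, beside a charge of 0.15 e on C1 at the transition state of the 2-chlorophenyl member.

Then N7-C2, at the other end of the ring. At its nitrogen end, the charge on N7 at the transition state of the 2-chlorophenyl member, -0.15 e, is more negative than that at the transition state of the methylsulfonyl member, -0.11 e. C2 carries a charge of -0.24 e on C2 at the transition state of the methylsulfonyl member, beside a charge of -0.26 e on C2 at the transition state of the 2-chlorophenyl member.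

Where does the step end, once the ring is closed? The reaction energy in electronic energy between the separate, relaxed molecules of the two sides at ωB97M-V/def2-TZVP//B3LYP-D3(BJ)/def2-SVP in the gas phase for the methylsulfonyl member, -22.4 kcal/mol, is higher than that for the 2-chlorophenyl member, -26.1 kcal/mol.

One comparison remains for the barriers. The barrier in electronic energy above the separated molecules at B3LYP-D3(BJ)/def2-SVP in the gas phase for the 2-chlorophenyl member, 12.9 kcal/mol, is higher than that for the methylsulfonyl member, 8.5 kcal/mol.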